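In `CC(=O)[C:3]#[N+:7][S-:2].C[CH:5]=[O:9]>>CC(=O)[C:3]1=[N:7][S:2][O:9][C@H:5]1C`, an acetyl group sits on C3 of the nitrile sulfide, next to the carbon-nitrogen triple bond, while a methyl group and a hydrogen sit on the carbonyl carbon C5 of the aldehyde. As drawn, from left to right, this step is a 1,3-dipolar cycloaddition of a nitrile sulfide to a carbonyl group. This way round is one of two ways in which these two partners could add; calculation alone does not settle which way such partners take in an experiment. The left side holds two molecules: the nitrile sulfide `CC(=O)[C:3]#[N+:7][S-:2]`, an open chain of C3, N7 and S2 with a formal positive charge on N7 and a formal negative charge on S2, and acetaldehyde `C[CH:5]=[O:9]`, with its double bond C5-O9. The right side holds one neutral molecule, `CC(=O)[C:3]1=[N:7][S:2][O:9][C@H:5]1C`, a ring of five atoms in the sequence C3, N7, S2, O9, C5. C3-C5 and S2-O9 are the two new bonds. No bond is gone outright: C3-N7 is triple on the left and double on the right, and C5-O9 drops to a single bond. In the product, C5 is a stereocentre drawn with one defined configuration. Each reaction energy is taken between the separate, relaxed molecules of the two sides; electronic energies in the gas phase are used throughout; the geometries come from B3LYP-D3(BJ)/def2-SVP and stay the same at both levels. The reaction energy of this step is -14.4 kcal/mol at B3LYP/def2-SVP, -21.2 kcal/mol at B3LYP-D3(BJ)/def2-SVP; that is a shift of -6.8 kcal/mol. Among the 63 steps counted for this class, the shift has its median at -7.3 kcal/mol; -9.4 kcal/mol to -5.6 kcal/mol holds eight of ten; this step is not among those counted; it lies inside that span. Given a further step of the class, the reaction energy at B3LYP-D3(BJ)/def2-SVP is estimated as the one at B3LYP/def2-SVP less 7.3 kcal/mol, allowing 2.1 kcal/mol (how far that span reaches from its median); it is the shift's spread that the margin measures: how near either level comes to the true value is another matter. Worked on this step, -14.4 kcal/mol less 7.3 kcal/mol makes -21.7 kcal/mol, against -21.2 kcal/mol at B3LYP-D3(BJ)/def2-SVP; the difference, 0.5 kcal/mol, is inside the margin. For steps of this kind the more reliable ωB97M-V/def2-TZVP puts the reaction energy about 10 kcal/mol lower than B3LYP-D3(BJ)/def2-SVP does, which would make it about -31 kcal/mol for this step.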